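What has to happen for the carbamoyl group of `C/C=C(/O)N(N)C(N)=O` to stand on carbon in `C[C@H](C(N)=O)/C(O)=N\N`?

Read the labelled reaction, `C/[CH:6]=[C:8](/O)[N:7](N)[C:4](N)=O>>C[C@H:6]([C:4](N)=O)/[C:8](O)=[N:7]\N`. In the reactant, the carbonyl carbon C4 is bonded to N7, and N7 also carries an amino group and the enol carbon C8. C8 bears a hydroxyl group and is double-bonded to C6, which holds a methyl group and one hydrogen. In the product, C4 sits on C6. The bond C4-C6 forms and the bond N7-C4 breaks.

What becomes of the two bonds in between? As drawn, C8-C6 drops to a single bond, and N7-C8 rises to a double bond. The four atoms C4, N7, C8 and C6 are the whole reacting set, so the transition state is a ring of four atoms, with C4 held between the nitrogen it gives up and the carbon that takes it.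

How far apart are these atoms at the saddle point? The calculation gives 2.11 Å for C4-C6 and 1.58 Å for N7-C4 at the transition state.

How much bonding do those distances stand for? A convention is needed here: by bond order is meant the Wiberg bond order in the IAO basis, by charge the IAO charge, at B3LYP-D3(BJ)/def2-SVP on the data set's geometries. The calculation then shows C4-C6 with a bond order of 0.39 at the transition state and N7-C4 with a bond order of 0.72. On the share of each change: C4-C6 has made 41% of its change in bond order, and N7-C4 has made 33% of its change in bond order.

Have the two inner bonds of the ring shifted as well? The calculation finds N7-C8 with a bond order of 1.42 and C8-C6 with a bond order of 1.18.

Which side does the saddle point look like? On average, the two forming and breaking bonds have made 37% of their change in bond order on average, and this is an early transition state.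

How is charge spread over the migrating carbon and the carbon that receives it? The calculation puts a charge of 0.45 e on C4 at the transition state and a charge of -0.32 e on C6.

How high is the barrier of this four-membered arrangement? For the energies, unless something else is named, an energy here is an electronic energy at B3LYP-D3/TZVP in the gas phase, and a barrier is counted from the reactant as the data set optimised it on its own. The energies are the RGD1 data set's own, at B3LYP-D3/TZVP; the set assigned the saddle point to this reaction with a trained classifier and reports no path followed from it at a DFT level; bond orders and charges are ours, at B3LYP-D3(BJ)/def2-SVP on the data set's geometries. The calculation gives a 50.7 kcal/mol barrier in electronic energy at B3LYP-D3/TZVP in the gas phase (above the reactant as the data set optimised it on its own).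

How do the two sides compare? The calculation gives a reaction energy of -12.2 kcal/mol in electronic energy at B3LYP-D3/TZVP in the gas phase (between the molecules of the two sides, each as the data set optimised it on its own).

And what does the way back cost? The calculation gives a reverse barrier of 62.9 kcal/mol in electronic energy at B3LYP-D3/TZVP in the gas phase (above the product as the data set optimised it on its own).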